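Notes for later, on this step: `CCC[C:8]1=[C:6](OC)[CH2:1][C:4](=O)[O:9][CH2:3]1>>CCC[C:8]([C:6](OC)=[CH2:1])=[CH2:3].O=[C:4]=[O:9]`.

The forecaster thought straight away that this ring should split into two molecules.

As drawn, from left to right, this step is a retro-hetero-Diels-Alder loss of carbon dioxide from a 3,6-dihydro-2-pyranone to a diene.

Worth reading the ring atom by atom, since everything below hangs on the labels. It has six members: C8, C6, C1, C4, O9 and C3. C8 carries the propyl group and is double-bonded to C6. C6 carries the methoxy group. C1 is a methylene, C4 is the lactone carbonyl carbon, O9 is the ring oxygen, and C3 is the second methylene, which closes the ring back onto C8.

Two bonds break: C1-C4 and C3-O9. Those two are the only links between the ring and the C4-O9 unit, so that unit leaves with its carbonyl oxygen as carbon dioxide. Left behind is an open chain of four carbons, C3, C8, C6 and C1, and the two methylene carbons become its two ends. In the drawn product C1-C6 rises to a double bond, C8-C3 rises to a double bond, and C6-C8 drops to a single bond. O9-C4 rises to a double bond as well. That makes six bonds to track: two that break and four that change their order. The propyl and methoxy groups stay on C8 and C6 throughout.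

Questions to hold in mind before going on: how high is the barrier, how long are the two breaking bonds at the transition state, and where along the path does that transition state sit?

The forecaster judged the lactone a stable ring. The forecaster reasoned that the gain on losing carbon dioxide would lie mainly in entropy and in the conjugation of the new diene. The forecaster inferred a figure for the barrier from those two thoughts. The forecaster assumed that the two sides would lie roughly level in free energy. The forecaster concluded that the transition state should be central. The forecaster expected both breaking bonds to be clearly stretched at that point. The forecaster pictured C1-C4 as the longer of the two.

Now the calculation, geometry to begin with. Take C1-C4. The lactone ring holds C1-C4 at 1.52 Å at the reactant end of the path, and the optimised saddle point has C1-C4 at 1.67 Å at the transition state. The forecast of 2.20 Å for C1-C4 is 0.53 Å longer than the calculated value.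

Next is the oxygen side. Here the ring holds C3-O9 at 1.43 Å at the reactant end of the path, and the saddle point has C3-O9 at 2.19 Å at the transition state. The forecast of 2.05 Å for C3-O9 is 0.14 Å shorter than the calculated value and counts as a hit. The guess that C1-C4 would be the longer breaking bond at the transition state does not hold: C3-O9 is the longer.

Energies come next. For all of them, unless something else is named, an energy here is a free energy (harmonic, 1 atm) at M06-2X/def2-TZVP on geometries from B3LYP-D3(BJ)/def2-SVP in the gas phase, and a barrier is counted from the reactant at its lowest located minimum. The step as a whole comes with a -14.6 kcal/mol reaction energy in free energy (harmonic, 1 atm) between the separate, relaxed molecules of the two sides at M06-2X/def2-TZVP//B3LYP-D3(BJ)/def2-SVP in the gas phase. At this level, and between separate molecules, the step runs further downhill than the forecaster's guess of roughly level sides. The climb to the saddle point comes out as a barrier in free energy (harmonic, 1 atm) above the reactant at its lowest located minimum at M06-2X/def2-TZVP//B3LYP-D3(BJ)/def2-SVP in the gas phase that comes to 35.0 kcal/mol. The blind forecast of 34.0 kcal/mol for the barrier in free energy (harmonic, 1 atm) above the reactant at its lowest located minimum at M06-2X/def2-TZVP//B3LYP-D3(BJ)/def2-SVP in the gas phase lies 1.0 kcal/mol under the calculated value and counts as a hit.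

What remains is the bonding at the saddle point. By bond order is meant the Wiberg bond order in the IAO basis, by charge the IAO charge, at B3LYP-D3(BJ)/def2-SVP. On the diene side the calculation has C1-C6 with a bond order of 1.15 at the transition state and C8-C3 with a bond order of 1.51. The remaining two bonds that change their order stand as O9-C4 with a bond order of 1.46 and C6-C8 with a bond order of 1.30. For the two breaking bonds, the bond order of C1-C4 at the transition state, 0.74, is larger than that of C3-O9, 0.28.

Charges on the oxygen side are worth a line too. The oxygen end of that breaking bond starts as O9 with a charge of -0.33 e at the reactant end of the path, and the saddle point has O9 with a charge of -0.47 e at the transition state. Its carbon partner starts as C3 with a charge of -0.04 e at the reactant end of the path, and the saddle point has C3 with a charge of -0.11 e at the transition state.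

Now the sequence along the path. C1-C4 has made 23% of its change in bond order, and C3-O9 has made 70% of its change in bond order. C3-O9 is further along than C1-C4 at the transition state. The path has a single stage. On average the two breaking bonds stand at 47% of their change in bond order at the transition state. The blind forecast that the transition state would be central holds: the transition state is central.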